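`Clc1ccc([N:9]=[N+:3]=[N-:1])cc1.N#C[C:6]#[C:4]C#N`

What does exchanging the group on N9 do to the barrier and to the transition state when an azide closes a ring with the alkyne `N#CC#CC#N`?

The single change sits on N9: the 4-chlorophenyl group of `[N-]=[N+]=Nc1ccc(Cl)cc1` is replaced by the trimethylsilyl group of `C[Si](C)(C)N=[N+]=[N-]`, while the alkyne stays as it is. For the 4-chlorophenyl member the reaction is drawn as `Clc1ccc([N:9]=[N+:3]=[N-:1])cc1.N#C[C:6]#[C:4]C#N>>N#C[c:6]1[n:9](-c2ccc(Cl)cc2)[n:3][n:1][c:4]1C#N`. The trimethylsilyl member has the same labels on its reacting atoms. In both, N9-C6 forms and N1-C4 forms. N9 is therefore an atom that takes on a new bond, and the varied group stands directly on it. The drawn product holds a ring of five atoms.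

Three questions are open. How high is the barrier in each member? How far has each new bond come at the transition state? What charge sits on the two azide nitrogens that bond to carbon?

Here the level is ωB97M-V/def2-TZVP//B3LYP-D3(BJ)/def2-SVP in the gas phase, energies are told in electronic energy and a barrier is measured from the separated molecules, save where something else is named. In the calculation, from the trimethylsilyl member to the 4-chlorophenyl member the barrier in electronic energy above the separated molecules at ωB97M-V/def2-TZVP//B3LYP-D3(BJ)/def2-SVP in the gas phase goes up by 1.4 kcal/mol, from 15.1 kcal/mol to 16.5 kcal/mol. With the method used for the geometries, the barrier in electronic energy above the separated molecules at B3LYP-D3(BJ)/def2-SVP in the gas phase for the trimethylsilyl member, 11.0 kcal/mol, is lower than that for the 4-chlorophenyl member, 12.7 kcal/mol.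

Now the transition states. Charges are IAO charges and bond orders are Wiberg bond orders in the IAO basis, at B3LYP-D3(BJ)/def2-SVP. The transition state is early in both members. Take N9-C6, the bond at the changed atom, then N1-C4 at the other end of the azide. At the transition state of the 4-chlorophenyl member, N9-C6 and N1-C4 are about equally far along. Setting the members side by side, the two members are about the same in the share of its change in bond order that N9-C6 has made, the share of its change in bond order that N1-C4 has made, the charge on C6 and the charge on C4, all at the transition state. The products `N#Cc1nnn(-c2ccc(Cl)cc2)c1C#N` and `C[Si](C)(C)n1nnc(C#N)c1C#N` mark where the step ends, and the reaction energy in electronic energy between the separate, relaxed molecules of the two sides at ωB97M-V/def2-TZVP//B3LYP-D3(BJ)/def2-SVP in the gas phase for the trimethylsilyl member, -70.5 kcal/mol, and that for the 4-chlorophenyl member, -70.8 kcal/mol, are about the same.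

That leaves the two nitrogen atoms at the ends of the azide. At the changed atom, the charge on N9 at the transition state of the trimethylsilyl member, -0.38 e, is more negative than that at the transition state of the 4-chlorophenyl member, -0.14 e. At the opposite end, the charge on N1 at the transition state of the trimethylsilyl member, -0.15 e, is more negative than that at the transition state of the 4-chlorophenyl member, -0.11 e.

Does the charge on N1 at the transition state go along with the barrier in this pair?

In this pair the lower barrier in electronic energy above the separated molecules at ωB97M-V/def2-TZVP//B3LYP-D3(BJ)/def2-SVP in the gas phase goes with the more negative charge on N1 at the transition state.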